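Notes to self, starting from the drawing alone: `CC[C:8](=[CH2:2])[CH:7]=[O:6].C1[CH:1]=[CH:4]1>>CC[C:8]1=[CH:7][O:6][C@H:4]2C[C@H:1]2[CH2:2]1`. What sits at the reacting atoms? In `[CH2:2]=[C:8]([CH:7]=[O:6])CC` the four-atom run is C2, C8, C7, O6. C2 is a bare methylene end with two hydrogens and no substituent. C8 is the inner carbon that carries the ethyl group, and this ethyl group is the one substituent on the run. C7 is the aldehyde carbon, with one hydrogen, and O6 is the aldehyde oxygen at the far end of the run. As drawn, C2 and C8 share a double bond, C8 and C7 a single bond, and C7 and O6 a double bond. In `[CH:4]1=[CH:1]C1` the reacting atoms are the two alkene carbons, C1 and C4. Each has one hydrogen and no substituent, and both are bonded to the same unlabelled methylene carbon, which closes a three-membered ring with them.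

As drawn, from left to right, this step is a hetero-Diels-Alder reaction of a heterodiene with an alkene.

Now the bookkeeping for the step. Two bonds form: C2-C1 and O6-C4. Neither molecule loses a bond outright, and all the other changes are changes of order. C2-C8 drops to a single bond. C7-O6 drops to a single bond. C1-C4 drops to a single bond. C8-C7 rises to a double bond.

The product is `CC[C:8]1=[CH:7][O:6][C@H:4]2C[C@H:1]2[CH2:2]1`. Walking round it from C8 goes through C7, O6, C4, C1 and C2 and back to C8, which makes a six-membered ring with one oxygen in it. C8-C7 is the one double bond of that ring. The ethyl group is still on C8, and C7 still has its hydrogen. O6 now links C7 to C4. C2 is now a ring methylene between C8 and C1. C4 and C1 each keep one hydrogen and are drawn as stereocentres. They are still bonded to each other and to the unlabelled methylene carbon. The three-membered ring stays and shares the C1-C4 edge with the six-membered ring.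

At the saddle point the reacting atoms form a ring of six atoms, and the arrangement is endo.

At B3LYP-D3(BJ)/def2-SVP in the gas phase: electronic energies, counted from the complex of the two partners; a bond's progress is the share made of its change in Wiberg bond order between the path's two ends. The step has a barrier of 9.7 kcal/mol and a reaction energy of -53.2 kcal/mol. The saddle point in numbers: C2-C1 2.14 Å (bond order 0.37) and O6-C4 2.29 Å (bond order 0.21). 28%: so far, on the mean, the two forming bonds have come at the saddle point; over 165 steps of the class, computed alike, the median is 35%, and the middle eight tenths run from 28% to 42%: this step lies at the lower edge of that span. Up to a reaction energy of -29.0 kcal/mol, their median, these steps make up the more downhill half, with saddle points at a median of 30%; the other half at 39%: in this class the bonds have come less far at the saddle points of the more downhill steps; this step is of the more downhill half. Over 87 classes computed alike the classes' saddle points lie at a median of 27% in the most downhill third of the classes, by their median reaction energies (-107.9 kcal/mol to -31.5 kcal/mol), of 39% in the middle third and of 51% in the third at the uphill end (-9.5 kcal/mol to +39.7 kcal/mol); this step's class, at -29.0 kcal/mol, stands in the middle third; for related steps textbooks know this direction, the more downhill the earlier the saddle point, as the Hammond postulate. Of every 100 steps of this step's class 63 have the bond in C2-C1's place further along at the saddle point, 0 the one in O6-C4's place, and in 37 the two are level or no call can be made; in this step C2-C1 is the further along.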